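`C[C-:3]=[NH2+:6].C=NNC[CH3:5]`

Bonds to make and break here: C3-H5, C3-C5 and C5-H5, in the step `C[C-:3]=[NH2+:6].C=NNC[CH3:5]>>C=NNC[CH2:5][CH:3](C)[NH2:6]`. By its class are meant the steps of two public data sets, computed anew, that share its pattern of bonds formed, broken and changed in order between the same elements. One molecule has just three heavy atoms. A methyl group stands on C3, C3 is doubly bonded to N6, and N6 carries two hydrogens. As drawn, C3 bears a formal negative charge and N6 a formal positive one, the molecule is neutral overall, and C3 has no hydrogen of its own. The other molecule is an open chain with no charges drawn. A methylene end is doubly bonded to a nitrogen, that nitrogen is singly bonded to a second nitrogen carrying one hydrogen, and the second nitrogen holds an ethyl group. C5 is the terminal carbon of that ethyl group, a methyl carbon with three hydrogens, and H5 is one of them. The carbon-nitrogen double bond and the nitrogen-nitrogen bond of this chain stand as drawn on both sides of the step. C5-H5 breaks. Two bonds form, both at C3: C3-C5 and C3-H5. C3-N6 drops to a single bond. At the saddle point C3, C5 and H5 form a three-membered ring, with C3-N6 outside it. In the product C3 is a saturated carbon bearing its methyl group, the former H5, C5 and N6, N6 is an amino group with its two hydrogens, and neither atom has a formal charge; C5 keeps two hydrogens. Gas phase, electronic energies, barriers from the separated molecules; the geometries come from B3LYP-D3(BJ)/def2-SVP. This step's barrier reads 28.0 kcal/mol at B3LYP/def2-SVP and 21.1 kcal/mol at B3LYP-D3(BJ)/def2-SVP, a move by -6.9 kcal/mol. Of its class 48 steps are computed alike: for them that move has a median of -4.5 kcal/mol, and eight of ten lie between -6.2 kcal/mol and -3.6 kcal/mol: this step lies under the lower end of that span. In eight of ten or more of these steps the class's median, added to the barrier at B3LYP/def2-SVP, gave the barrier at B3LYP-D3(BJ)/def2-SVP to within 1.7 kcal/mol: on a next step of the class computed alike allow for that much. For this step the sum did not come within the allowance: 23.5 kcal/mol, 2.4 kcal/mol from its barrier at B3LYP-D3(BJ)/def2-SVP; with nothing added the two barriers lie 6.9 kcal/mol apart; this step is itself among the 48 steps counted.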